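Three bonds separate the two drawn sides of `[H]/N=[CH:5]\[C:8](C)=[C:1](\O)[O:6]C>>[H]/N=[CH:5]\[O:6]C.C[C:8]#[C:1]O`: C5-O6 forms, while C8-C5 breaks and C1-O6 breaks. The reactant `[H]/N=[CH:5]\[C:8](C)=[C:1](\O)[O:6]C` is a single molecule; the products are `[H]/N=[CH:5]\[O:6]C` and `C[C:8]#[C:1]O`. In effect the methoxy oxygen O6 is bonded to C1 in the reactant and to the imine carbon C5 in the product, and the two carbons C1 and C8 are left as the alkyne unit of the second product. The fourth bond that changes, C1-C8, is drawn double in the reactant and triple in the product.

The groups around the reacting atoms can be read off directly. C5 bears one hydrogen and the imine nitrogen. C8 bears a methyl group. C1 bears a hydroxyl group besides O6, and O6 bears a methyl group. The atoms C5, C8, C1 and O6 make up a ring of four at the saddle point. Two questions are open. Which of the two breaking bonds has changed further at the saddle point? And how does the new bond compare with them?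

The geometry comes first: the calculation gives 1.61 Å for C5-O6 and 1.70 Å for C8-C5 and 2.06 Å for C1-O6 at the transition state. Distances alone do not say how much of each change is made, and for that a definition is needed: the charges are IAO charges and the bond orders are of Wiberg's kind, in the IAO basis, at B3LYP-D3(BJ)/def2-SVP on the data set's geometries. On the two breaking bonds, the bond order of C1-O6 at the transition state, 0.24, is smaller than that of C8-C5, 0.65. Expressed as shares of each bond's change, C1-O6 has made 77% of its change in bond order at the transition state, and C8-C5 has made 36% of its change in bond order. For the new bond, C5-O6 has made 61% of its change in bond order. The comparison of O6's two bonds is then plain: C1-O6 is further along than C5-O6 at the transition state. What has become of the carbon-carbon bond of the future alkyne? The calculation finds a C1-C8 bond order of 2.05 at the transition state. Where does charge sit on the oxygen held between two carbons? The analysis assigns a charge of -0.45 e on O6 and a charge of 0.29 e on C1. As to the position of the saddle point between the two sides, the three forming and breaking bonds have made 58% of their change in bond order on average, and the transition state is central.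

Only now does the energy enter, and its convention has to be stated: energies are given in electronic energy at B3LYP-D3/TZVP in the gas phase, unless something else is named, and a barrier is counted from the reactant as the data set optimised it on its own. The energies are the RGD1 data set's own, at B3LYP-D3/TZVP; the set assigned the saddle point to this reaction with a trained classifier and reports no path followed from it at a DFT level; bond orders and charges are ours, at B3LYP-D3(BJ)/def2-SVP on the data set's geometries. How high is the saddle point? The calculation gives a 93.8 kcal/mol barrier in electronic energy at B3LYP-D3/TZVP in the gas phase (above the reactant as the data set optimised it on its own). For the two sides compared, it gives a reaction energy of 43.5 kcal/mol in electronic energy at B3LYP-D3/TZVP in the gas phase (between the molecules of the two sides, each as the data set optimised it on its own). For the back reaction, in which the two products combine, it gives a 50.3 kcal/mol reverse barrier in electronic energy at B3LYP-D3/TZVP in the gas phase (above the separate products, each as the data set optimised it on its own).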